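Student: What happens to the nitro group when this ring compound gives up nitrous acid?

Tutor: Where between reactant and products does the transition state of this step lie? Start from the drawing: `C1CC1[C:5]1([N+:9](=[O:4])[O-:1])CC[CH2:8]1>>[O:4]=[N:9][OH:1].C1CC1[C:5]1=[CH:8]CC1`. The step drawn here, read from left to right, is a five-centre loss of nitrous acid from a nitroalkane.

C5 stands in a four-membered ring and carries both a cyclopropyl ring and the nitro group, bound through N9. C8, its neighbour in the ring, carries H8. Three drawn bonds are in play: H8-O1 forms, H8-C8 breaks and C5-N9 breaks. C8-C5 rises to a double bond. That leaves some questions open. Do H8-C8 and H8-O1 change in step? Does C5-N9 keep pace with them, or does the path pass through an intermediate?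

Begin with the distances. The starting structure has H8-C8 measuring 1.10 Å at the reactant end of the path and C5-N9 measuring 1.54 Å. The optimised saddle point has 1.30 Å for H8-O1 and 1.32 Å for H8-C8 and 2.38 Å for C5-N9 at the transition state. How do the departing hydrogen and nitrogen stand relative to each other across C8-C5? The structure has an angle H8-C8-C5-N9 of 4° at the transition state.

How far has each bond come? For that question, by bond order is meant the Wiberg bond order in the IAO basis, by charge the IAO charge, at B3LYP-D3(BJ)/def2-SVP. Take the hydrogen's two bonds: H8-O1 stands at 49% of its change in bond order at the transition state, and H8-C8 stands at 54% of its change in bond order. Along the path H8-C8 and H8-O1 change together. For the bond to nitrogen, C5-N9 stands at 81% of its change in bond order at the transition state. At the transition state, C5-N9 is further along than H8-O1, and at the transition state, H8-C8 is less advanced than C5-N9. The same picture comes from the bond orders themselves: the bond order of H8-C8 at the transition state, 0.46, is larger than that of C5-N9, 0.16.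

What does the whole path look like? Along the path the bonds change in one stage, with a synchronicity of 0.84 at the transition state. On average the three forming and breaking bonds stand at 61% of their change in bond order at the transition state. The transition state is late.

How high is the climb, and where does it end? Energies are given in electronic energy at ωB97X-D/def2-TZVP//B3LYP-D3(BJ)/def2-SVP in the gas phase and a barrier is counted from the reactant at its lowest located minimum, unless something else is named. The calculation gives a 48.8 kcal/mol barrier above the reactant at its lowest located minimum, in electronic energy at ωB97X-D/def2-TZVP//B3LYP-D3(BJ)/def2-SVP in the gas phase. The step ends with a reaction energy of 27.2 kcal/mol between the separate, relaxed molecules of the two sides, in electronic energy at ωB97X-D/def2-TZVP//B3LYP-D3(BJ)/def2-SVP in the gas phase.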